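`C[CH:2]=[O:8].C=[CH:7][C:9](N)=O`

Which bonds between C2, C7, O8 and C9 have to be made and broken in `C[CH:2]=[O:8].C=[CH:7][C:9](N)=O>>C=[CH:7][C@@H:2](C)[O:8][C:9](N)=O`? The steps of one class all share one pattern of changing bonds between the same elements; in this step a carbon-carbon bond forms, a carbon-oxygen bond forms, a carbon-carbon bond breaks and a carbon-oxygen double bond becomes a single bond; the members are steps that start from two molecules, taken from a public data set and computed anew. In the steps of one class the same bonds change and the same ones share an atom; the members have at most 10 non-hydrogen atoms. What do you have on the left? You have acetaldehyde, `C[CH:2]=[O:8]`, and acrylamide, `C=[CH:7][C:9](N)=O`. In acetaldehyde, C2 is the carbonyl carbon: it carries a methyl group and a hydrogen, and O8 is its doubly bonded oxygen. In acrylamide, C7 is the inner carbon of the vinyl group: it carries a hydrogen and the methylene end, and it is joined to C9. C9 is the amide carbon, with its own carbonyl oxygen and an amino group. What happens to these atoms in the step? C9-C7 breaks and C2-C7 forms. O8-C9 forms, and C2-O8 drops to a single bond. How are the reacting atoms arranged at the saddle point? They form a ring of four atoms: C2, C7, C9 and O8. And what is new in the product, `C=[CH:7][C@@H:2](C)[O:8][C:9](N)=O`? You now have a carbamate. C2 is a stereocentre bearing a methyl group, a hydrogen, the vinyl group through C7, and O8. O8 links C2 to C9, and C9 bears O8 in place of C7, beside its carbonyl oxygen and amino group. Barriers from the separated molecules, in electronic energy, in the gas phase, on geometries optimised at B3LYP-D3(BJ)/def2-SVP. From B3LYP/def2-SVP to B3LYP-D3(BJ)/def2-SVP this step's barrier goes from 75.8 kcal/mol to 70.2 kcal/mol: by -5.6 kcal/mol. Eight of ten of the 73 steps of its class computed alike show a move between -7.3 kcal/mol and -4.3 kcal/mol, with a median of -5.4 kcal/mol: this step lies inside that span. For a next step computed alike expect the barrier at B3LYP-D3(BJ)/def2-SVP within 1.9 kcal/mol of its barrier at B3LYP/def2-SVP plus the class's median: of the steps counted, eight of ten or more bear that out. Taken as it is, this step's barrier at B3LYP/def2-SVP misses the one at B3LYP-D3(BJ)/def2-SVP by 5.6 kcal/mol; with the median added it reads 70.4 kcal/mol and misses by 0.2 kcal/mol: within the allowance. This step is itself among the 73 steps counted.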